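Exam question: follow the step `COC(=O)[c:6]1[cH:2][cH:9]oc(=O)[cH:4]1.C[C:8]#[CH:3]>>COC(=O)[C:6]1=[CH:2][C@@H:9]2OC(=O)[C@H:4]1[CH:3]=[C:8]2C` along its path from the structures onward and state its barrier.

Answer: the structures come first. In `COC(=O)[c:6]1[cH:2][cH:9]oc(=O)[cH:4]1` a six-membered ring holds one oxygen atom and one carbonyl carbon. The chain C4, C6, C2, C9 makes up the rest of the ring. C9 carries a hydrogen and sits directly on the ring oxygen. C4 carries a hydrogen and sits directly on the ring carbonyl carbon. The methyl ester group stands on C6, between C4 and C2, and C2 carries only a hydrogen. In `C[C:8]#[CH:3]` the two carbons of the triple bond differ: C8 carries a methyl group and C3 a hydrogen.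

As drawn, from left to right, this step is a Diels-Alder reaction of a 2-pyrone with an alkyne.

The drawing pairs C3 with C4 and C8 with C9, and `COC(=O)[C:6]1=[CH:2][C@@H:9]2OC(=O)[C@H:4]1[CH:3]=[C:8]2C` results. Two bonds form, C4-C3 and C9-C8. C6 and C2 take up no new bond to the alkyne. The methyl group on C8 and the hydrogen on C3 stay where they are. The ring oxygen and the ring carbonyl carbon then form a bridge between C9 and C4. All atoms of both reactants stay in the drawn product.

Charges are IAO charges and bond orders are Wiberg bond orders in the IAO basis. In the drawing, C6-C2 rises to a double bond, while C4-C6 drops to a single bond, and so does C2-C9. C3-C8 is drawn triple in the alkyne and double in the product.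

With the bonds named, the energies can be taken up. The level is B3LYP-D3(BJ)/def2-SVP in the gas phase and the energies are given in electronic energy, unless something else is named; a barrier is counted from the complex of the two partners. The atoms to watch along the path are C4, C3, C9 and C8. 25% into the stretch of the path in which the bonds change, the electronic energy at B3LYP-D3(BJ)/def2-SVP in the gas phase stands at 21.3 kcal/mol above the complex of the two partners; C4-C3 is 2.32 Å long (bond order 0.19), C9-C8 is 2.47 Å long (0.14).

Where does the transition state lie? The transition state comes at 41% of the stretch of the path in which the bonds change.

How far have the two forming bonds come there? The two forming bonds have made 34% of their change in bond order at the transition state, on average: by that measure (under 40% early, over 60% late) it is early; where it lies on the way, in per cent of the stretch, is another measure.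

How high is the barrier? The climb comes out as a 24.4 kcal/mol barrier in electronic energy above the complex of the two partners at B3LYP-D3(BJ)/def2-SVP in the gas phase. Beside it stands a 27.0 kcal/mol barrier in electronic energy above the complex of the two partners at ωB97M-V/def2-TZVP//B3LYP-D3(BJ)/def2-SVP in the gas phase. The path runs in one stage.

Beyond the transition state, C4-C3 and C9-C8 are again the bonds to read. 77% into the stretch of the path in which the bonds change, the electronic energy at B3LYP-D3(BJ)/def2-SVP in the gas phase stands at 0.3 kcal/mol above the complex of the two partners; C4-C3 is 1.79 Å long (bond order 0.82), C9-C8 is 1.90 Å long (0.76). At 77% of that stretch the path is not yet at its end: the energy there lies 32.4 kcal/mol above the minimum at the product end of the path. The step as a whole has a reaction energy in electronic energy between the minima at the two ends of the path at B3LYP-D3(BJ)/def2-SVP in the gas phase that comes to -32.1 kcal/mol.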